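`C[C:4](=[CH:10][CH-:9][N+:6](c1ccc([N+](=O)[O-])cc1)=[CH2:7])[CH3:8]>>C[C:4](/[CH:10]=[CH:9]\[N:6](c1ccc([N+](=O)[O-])cc1)[CH3:7])=[CH2:8]`

`C[C:4](=[CH:10][CH-:9][N+:6](c1cccnc1)=[CH2:7])[CH3:8]>>C[C:4](/[CH:10]=[CH:9]\[N:6](c1cccnc1)[CH3:7])=[CH2:8]`

Taken from left to right as drawn, each of the two reactions is a [1,6] shift of hydrogen from a methyl group, cis to the dipole on the far carbon of the vinyl group, to the methylene end of a vinyl azomethine ylide, giving an N-methyl-1-aminodiene.

Both reactions share one reacting chain, labelled alike in the 4-nitrophenyl member and the 3-pyridyl member: C8, C4, C10, C9, N6 and C7, with the former H8 as the hydrogen that changes its partner. On the left-hand side of each, C7 is a methylene carbon double-bonded to N6, N6 bears a formal positive charge and C9 a formal negative charge, C10 is double-bonded to C4, and C8 is a methyl carbon on C4 that holds H8. On the right-hand side of each stands a diene whose C9 end bears N6, and C7 is a methyl carbon on N6. The formal charges on N6 and C9 are gone. H8-C7 forms and H8-C8 breaks. C8-C4 rises to a double bond, and C10-C9 rises to a double bond. C4-C10 drops to a single bond, and N6-C7 drops to a single bond. The one group that differs between the members is the ring on N6: a 4-nitrophenyl group in one, a 3-pyridyl group in the other. On both sides it stands directly on N6, an atom whose bond to C7 changes. In the 4-nitrophenyl group, the nitro group lies further off, on the ring carbon opposite the carbon bonded to N6. In the 3-pyridyl group, a single ring carbon separates the ring nitrogen from the carbon bonded to N6.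

The four reaction energies are electronic energies, computed at B3LYP-D3(BJ)/def2-SVP; lower means further towards the negative; at 1.0 kcal/mol or less apart, two reaction energies are too close to call; right-hand side less left-hand side, taken between the reactant and the product, each at its lowest located minimum: that is either member's reaction energy; the four numbers rest on the structures optimised in the gas phase.

The 4-nitrophenyl member's reaction energy in the gas phase amounts to -28.4 kcal/mol, the 3-pyridyl member's to -25.2 kcal/mol: a difference of 3.2 kcal/mol, and the 4-nitrophenyl member lies lower.

In a conductor-like polarizable continuum model of toluene the 4-nitrophenyl member shows a reaction energy of -29.0 kcal/mol, the 3-pyridyl member one of -25.4 kcal/mol: the 4-nitrophenyl member is lower in reaction energy by 3.6 kcal/mol.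

Run the 3-pyridyl member's reaction forwards and the 4-nitrophenyl member's backwards, on paper: the energy of that exchange is the 3-pyridyl member's reaction energy less the 4-nitrophenyl member's.

As the medium changes, the 4-nitrophenyl member's reaction energy shifts by -0.6 kcal/mol, the 3-pyridyl member's by -0.2 kcal/mol; that takes the difference from +3.2 kcal/mol to +3.6 kcal/mol: a change of 0.4 kcal/mol.

Within the class (58 counted pairs from 63 reactions), the median sizes are 0.4 kcal/mol for the shift of a reaction energy and 0.7 kcal/mol for the change of a difference; in eight pairs out of ten the change stays at 1.0 kcal/mol or less; 51 pairs can be ranked in the gas phase, and in the conductor-like model of toluene the ranking is unchanged in 51, reversed in none and lost, as too close, in none; this pair was itself counted for the class.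

For one more pair from the class, the difference in the gas phase is kept as the estimate in the conductor-like model of toluene, with 1.0 kcal/mol either way covering eight cases out of ten; the ranking is kept in 51 of 51 ranked pairs; single reaction energies are shifted no more than differences in this class: 0.4 kcal/mol against 0.7 kcal/mol in the median; the counts compare one setting with the other and give no verdict on the continuum model.

In this pair the difference changes by 0.4 kcal/mol, within the rule's 1.0 kcal/mol; the 4-nitrophenyl member stays the lower member, in the gas phase and in the conductor-like model of toluene.

How often such an estimate holds was counted on some computed cases of the class; for further cases it may hold less often.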